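Which bonds must be made and broken in `C/[C:6](=[N:2]/O)[C:1](=O)[C:8](C)(C)[NH2:4]>>C[C:8](C)=[NH:4].C[C:6]([NH:2]O)=[C:1]=O`, and what barrier does the calculation give for this step? The class of this step gathers steps that start from one molecule, drawn from a public data set and recomputed alike, in each of which, as here, a hydrogen-nitrogen bond forms, a carbon-carbon bond breaks, a hydrogen-nitrogen bond breaks, a carbon-carbon single bond becomes a double bond, a carbon-nitrogen single bond becomes a double bond and a carbon-nitrogen double bond becomes a single bond. In the steps of one class the same bonds change and the same ones share an atom; the members have at most 10 non-hydrogen atoms. N2-H4 has to be made, and N4-H4 and C8-C1 have to be broken. The reactant, `C/[C:6](=[N:2]/O)[C:1](=O)[C:8](C)(C)[NH2:4]`, is an open chain with the ketone carbon C1 at its middle: C1 carries the carbonyl oxygen and stands between two carbons, C6 and C8. C6 is an oxime carbon. It bears a methyl group and is double-bonded to N2, and N2 carries a hydroxyl group. C8 bears two methyl groups and the primary amino nitrogen N4, and H4 is one of the two hydrogens on N4. The bond C8-C1 joins the carbon that bears the amino group to the carbonyl carbon, and it is the one link that holds the two halves of the chain. N4-H4 breaks on the amino group, and the new bond N2-H4 places that hydrogen on the oxime nitrogen. At the saddle point the reacting atoms H4, N2, C6, C1, C8 and N4 form a ring of six atoms. C8-N4 rises to a double bond. C1-C6 rises to a double bond, and C6-N2 drops to a single bond. The products are the imine `C[C:8](C)=[NH:4]`, with one hydrogen on N4, and the ketene `C[C:6](=[C:1]=O)[NH:2]O`, in which C1 has double bonds to C6 and to its oxygen, and N2 now bears the former H4 beside its hydroxyl group. Counted from the minimum at the reactant end of the path: electronic energies, gas phase, geometries from B3LYP-D3(BJ)/def2-SVP throughout. +9.6 kcal/mol: by so much this step's barrier moves from B3LYP-D3(BJ)/def2-SVP, 50.4 kcal/mol, to ωB97M-V/def2-TZVP, 60.0 kcal/mol. Eight of ten of the 46 steps of its class computed alike show a move between +5.1 kcal/mol and +9.6 kcal/mol, with a median of +7.7 kcal/mol: this step lies at the upper edge of that span. To estimate the barrier at ωB97M-V/def2-TZVP of a next step computed alike, take its barrier at B3LYP-D3(BJ)/def2-SVP, add the median of the class and keep 2.6 kcal/mol as allowance; eight of ten or more of the counted steps lay inside. With nothing added this step's barriers at B3LYP-D3(BJ)/def2-SVP and at ωB97M-V/def2-TZVP lie 9.6 kcal/mol apart; the sum with the median, 58.1 kcal/mol, is 1.9 kcal/mol off, within the allowance. This step is itself among the 46 steps counted.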